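On seeing the structures, the forecaster thought of one reorganisation in which three bonds change in the same step. The starting compound is `C[C:5](=[O:4])[C:8](=O)N[CH:9]=[O:6]` and what it becomes is `C/[C-:5]=[O+:4]/[CH:9]1N[C:8](=O)[O:6]1`. What can be read off the drawings alone? C5 is the acetyl carbon and carries O4 as its carbonyl oxygen. C8 is the neighbouring amide carbonyl carbon, joined through the nitrogen to the formyl carbon C9, which carries O6. In the product C8-C5 breaks. C8-O6 forms. C9-O4 forms. A formal negative charge is drawn on C5 and a formal positive charge on O4.

What would somebody without a computer make of that? The forecaster reasoned that C8 could accept the formyl oxygen and that C9 could accept the acetyl oxygen. To the forecaster the two new carbon-oxygen bonds looked chemically reasonable. The forecaster expected the difficulty to lie in the carbon-carbon bond between the two carbonyl carbons. It reasoned that cutting this bond would leave the acetyl carbon as a carbanion-like centre supported only by its own oxygen. The forecaster judged that such a product should lie high above the starting compound. From that it inferred that the transition state should look like the product. The carbon-carbon bond was expected to be stretched beyond a single bond there, and the bond from the acetyl oxygen to the formyl carbon was expected to be on its way to closing. The forecaster argued that the cost should come close to that of severing the carbon-carbon bond, so the barrier it guessed was of that order.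

What has to be known to test this? To begin with, whether a single saddle point joins the two structures. The calculation finds that the path runs in one stage, and the saddle point has a single imaginary frequency of 327i cm-1. The reacting atoms form a ring of five atoms there.

Where do the three bonds stand in that ring? The calculation gives C8-O6 at 1.50 Å and C9-O4 at 1.74 Å and C8-C5 at 2.29 Å at the transition state. What are the lengths to hold against these? For the breaking bond the calculation gives a C8-C5 distance of 1.54 Å at the reactant end of the path. For the two new bonds it gives a C8-O6 distance of 1.41 Å at the product end of the path and a C9-O4 distance of 1.43 Å.

Lengths say where the atoms are; how much bonding is there? A convention is needed here: by bond order is meant the Wiberg bond order in the IAO basis, by charge the IAO charge, at B3LYP-D3(BJ)/def2-SVP. On that footing the calculation finds that C8-C5 has made 69% of its change in bond order at the transition state. For the two new bonds, C8-O6 has made 82% of its change in bond order, and C9-O4 has made 62% of its change in bond order. As a single figure for the set, on average the three forming and breaking bonds stand at 71% of their change in bond order.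

Does the acetyl carbon take up charge, as the drawn product has it? The calculation gives C5 with a charge of 0.36 e at the reactant end of the path and then C5 with a charge of 0.07 e at the transition state.

Which of the three stretches carries the motion over the saddle point? In the calculation, of the stretching of the three forming and breaking bonds in the imaginary mode, C9-O4 makes up 66%, while of the stretching of the three forming and breaking bonds in the imaginary mode, C8-C5 makes up 28%.

Only now does the question of height come up, and it needs its own convention: barriers are counted from the minimum at the reactant end of the path; unless something else is named they are given in electronic energy, in the gas phase, at ωB97M-V/def2-TZVP//B3LYP-D3(BJ)/def2-SVP. How high does the product lie? The calculation gives a reaction energy of 64.7 kcal/mol in electronic energy between the minima at the two ends of the path at ωB97M-V/def2-TZVP//B3LYP-D3(BJ)/def2-SVP in the gas phase. How high is the saddle point? The calculation gives an 82.1 kcal/mol barrier in electronic energy above the minimum at the reactant end of the path at ωB97M-V/def2-TZVP//B3LYP-D3(BJ)/def2-SVP in the gas phase.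

That leaves the guesses, one at a time. On the place of the saddle point along the path: the blind forecast that the transition state would be late holds: the saddle point is late. On the closing bond from the acetyl oxygen: the blind forecast of 1.75 Å for C9-O4 at the transition state came out 0.01 Å too long, which counts as a hit. On the breaking carbon-carbon bond: the forecast of 2.05 Å for C8-C5 came out 0.24 Å too short. On the height: the blind forecast of 70.0 kcal/mol for the barrier in electronic energy above the minimum at the reactant end of the path at ωB97M-V/def2-TZVP//B3LYP-D3(BJ)/def2-SVP in the gas phase came out 12.1 kcal/mol too low.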